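Notes to self on the shift in `C=[C:5](/[N:9]=[CH:2]\O)[C:3](=C)N>>[H]/[O+]=[CH:2]/[N:9]([C-:5]=C)[C:3](=C)N`. What the forecaster could see: the two drawn structures, the list of bonds that change, the method and the medium. What it could not see: any energy, any length, any bond order from the calculation.

The drawn structures first. In `C=[C:3](N)[C:5](=C)/[N:9]=[CH:2]\O` the carbon C5 carries a terminal methylene, the nitrogen N9 and the carbon C3. C3 bears an amino group and a methylene of its own. N9 is doubly bonded to C2, and C2 carries the hydroxyl group. On the way to `[H]/[O+]=[CH:2]/[N:9]([C-:5]=C)[C:3](=C)N` the bond C3-N9 forms and the bond C5-C3 breaks. As drawn, the product has a formal negative charge on C5 and a formal positive charge on the oxygen.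

Now the forecast, retold briefly. The forecaster pictured the step as a migration of C3 from C5 to the neighbouring N9, with the electrons of the old bond staying on C5. The forecaster reasoned that a product with separated charges and no solvent around it should lie high above the reactant. From that it inferred that the transition state should look like the product, with the new bond expected to be close to a stretched single bond and the old one expected to be considerably elongated. On the barrier, the forecaster argued that N9 would offer no strong pull on the migrating carbon. It thought the charge growing on C5 would find only weak support from the adjacent methylene, so it expected a barrier above that of ordinary sigmatropic shifts.

On to the calculation, geometry first. At the optimised saddle point, which has a single imaginary frequency of 651i cm-1, the new bond appears as C3-N9 at 1.60 Å at the transition state. The forecast of 1.68 Å for C3-N9 came out 0.08 Å too long, which counts as a hit. For reference, the same contact ends as C3-N9 at 1.45 Å at the product end of the path. The bond that C3 leaves starts as C5-C3 at 1.50 Å at the reactant end of the path, and the saddle point has C5-C3 at 1.88 Å at the transition state. For this length, the forecast of 2.05 Å for C5-C3 came out 0.17 Å too long.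

The motion along the imaginary mode is worth writing down too: C5-C3 makes up 69% of the stretching of the two forming and breaking bonds in the imaginary mode, and C3-N9 makes up 31% of the stretching of the two forming and breaking bonds in the imaginary mode.

Next, how the electrons are distributed. A convention before anything else: by bond order is meant the Wiberg bond order in the IAO basis, by charge the IAO charge, at B3LYP-D3(BJ)/def2-SVP. The saddle point shows a bond order of 0.67 for C3-N9 at the transition state and a bond order of 0.45 for C5-C3. The neighbouring bond to C2 comes with a bond order of 1.51 for C2-N9. The charges I keep in pairs, start of the path beside saddle point. C5 goes from 0.10 e on C5 at the reactant end of the path to -0.07 e on C5 at the transition state. For C3 the pair is 0.12 e on C3 at the reactant end of the path and 0.24 e on C3 at the transition state. For N9 it is -0.31 e on N9 at the reactant end of the path and -0.11 e on N9 at the transition state.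

How far along is all this? C3-N9 stands at 70% of its change in bond order, and C5-C3 stands at 57% of its change in bond order. As a single figure, the two forming and breaking bonds have made 64% of their change in bond order on average. Also noted: the path has a single stage. On the position of the saddle point, the blind forecast that the transition state would be late holds: the transition state is late.

Energies at the end. The convention for them: barriers are counted from the minimum at the reactant end of the path; unless something else is named they are given in electronic energy, in the gas phase, at M06-2X/def2-TZVP//B3LYP-D3(BJ)/def2-SVP. From end to end the computed path has a reaction energy of 60.8 kcal/mol in electronic energy between the minima at the two ends of the path at M06-2X/def2-TZVP//B3LYP-D3(BJ)/def2-SVP in the gas phase. The climb to the saddle point comes out as a 98.8 kcal/mol barrier in electronic energy above the minimum at the reactant end of the path at M06-2X/def2-TZVP//B3LYP-D3(BJ)/def2-SVP in the gas phase. Against that number, the blind forecast of 52.0 kcal/mol for the barrier in electronic energy above the minimum at the reactant end of the path at M06-2X/def2-TZVP//B3LYP-D3(BJ)/def2-SVP in the gas phase came out 46.8 kcal/mol too low.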